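The fork starts from one pair of molecules, the azide `C[Si](C)(C)[N:4]=[N+:7]=[N-:5]` and the alkene `C[CH:2]=[CH2:6]`. In the azide, N4 carries the trimethylsilyl group, N7 is the central nitrogen with the formal positive charge, and N5 is the terminal nitrogen with the formal negative charge. In the alkene, C2 carries the methyl group and C6 is the methylene end. Each path joins the two ends of the azide to the two carbons of the alkene, and the paths differ only in which nitrogen meets which carbon.

On the substituted carbon at substituted nitrogen path, N4-C2 forms and N5-C6 forms, written out as `C[Si](C)(C)[N:4]=[N+:7]=[N-:5].C[CH:2]=[CH2:6]>>C[Si](C)(C)[N:4]1[N:7]=[N:5][CH2:6][C@H:2]1C`. The product `C[C@@H:2]1[CH2:6][N:5]=[N:7][N:4]1[Si](C)(C)C` is a five-membered ring in which the methyl-bearing carbon stands next to the silylated nitrogen. On the substituted carbon at terminal nitrogen path the alkene is turned round: N4-C6 forms and N5-C2 forms, written out as `C[Si](C)(C)[N:4]=[N+:7]=[N-:5].C[CH:2]=[CH2:6]>>C[Si](C)(C)[N:4]1[N:7]=[N:5][C@@H:2](C)[CH2:6]1`. Its product `C[C@H:2]1[CH2:6][N:4]([Si](C)(C)C)[N:7]=[N:5]1` has the methylene carbon next to the silylated nitrogen and the methyl-bearing carbon next to the nitrogen-nitrogen double bond. In both products the carbon-carbon double bond of the alkene has become a single bond, N4 and N7 are singly bonded, and N7 and N5 share the remaining double bond. At either saddle point the reacting atoms form a ring of five atoms.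

Three questions are open. How long are the two new bonds at each transition state? How is the charge spread over the two carbons in each orientation? How high is each barrier from the common starting point?

The geometry comes before the energies. On the path that brings the two substituted atoms face to face, the optimised saddle point has lengths of 2.13 Å for N4-C2 and 2.10 Å for N5-C6 at the transition state of the substituted carbon at substituted nitrogen path. In the other orientation, N4-C6 at the transition state of the substituted carbon at terminal nitrogen path, 2.11 Å, and N5-C2, 2.12 Å, are about the same. As to the place of these structures along the way from reactants to products, the transition state is early in both paths.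

The charges need a definition: the bond orders are of Wiberg's kind, in the IAO basis and the charges are IAO charges, at B3LYP-D3(BJ)/def2-SVP. On the nitrogen side, the two paths are about the same in the charge on N4 and the charge on N5, all at the transition state. The carbons are the atoms that change partners between the two orientations. With C2 at the silylated nitrogen, the analysis assigns -0.08 e on C2 at the transition state of the substituted carbon at substituted nitrogen path and -0.30 e on C6. With C2 at the terminal nitrogen, the carbons carry -0.13 e on C2 at the transition state of the substituted carbon at terminal nitrogen path and -0.25 e on C6.

Now the energies, with their convention stated once: barriers are counted from the separated molecules; unless something else is named they are given in electronic energy, in the gas phase, at ωB97M-V/def2-TZVP//B3LYP-D3(BJ)/def2-SVP. For the height of the two saddle points, the barrier in electronic energy above the separated molecules at ωB97M-V/def2-TZVP//B3LYP-D3(BJ)/def2-SVP in the gas phase on the substituted carbon at terminal nitrogen path, 23.5 kcal/mol, and that on the substituted carbon at substituted nitrogen path, 23.0 kcal/mol, are about the same. For the energy between the two sides of each reaction, the reaction energy in electronic energy between the separate, relaxed molecules of the two sides at ωB97M-V/def2-TZVP//B3LYP-D3(BJ)/def2-SVP in the gas phase on the substituted carbon at terminal nitrogen path, -23.9 kcal/mol, and that on the substituted carbon at substituted nitrogen path, -24.4 kcal/mol, are about the same. How do the barriers look at the level at which the geometries themselves were optimised? There, the barrier in electronic energy above the separated molecules at B3LYP-D3(BJ)/def2-SVP in the gas phase on the substituted carbon at terminal nitrogen path, 17.8 kcal/mol, and that on the substituted carbon at substituted nitrogen path, 17.2 kcal/mol, are about the same.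

What remains is the gap between the rival barriers: the barrier in electronic energy above the separated molecules at ωB97M-V/def2-TZVP//B3LYP-D3(BJ)/def2-SVP in the gas phase of the substituted carbon at substituted nitrogen path and that of the substituted carbon at terminal nitrogen path lie 0.5 kcal/mol apart, which counts as about the same. On the question of regiochemistry, the substituted carbon at substituted nitrogen path and the substituted carbon at terminal nitrogen path lie too close to name a winner.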